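One bond has to be made in `CCC[C:5](/[CH:1]=[CH:7]\[CH:4]=[CH:10]/[C:9](C)=[CH2:2])=[CH2:8]>>CCC/[C:5]1=[CH:1]/[CH:7]=[CH:4]\[CH:10]=[C:9](\C)[CH2:2][CH2:8]1`: C2-C8, between the two methylene ends of the chain. No bond is broken outright. C2-C9, C10-C4, C7-C1 and C5-C8 each drop to a single bond, while C9-C10, C4-C7 and C1-C5 each rise to a double bond.

A propyl group sits on C5, beside the methylene end C8, and a methyl group sits on C9, beside the methylene end C2. The product carries an eight-membered ring. With a different group beside each end, do the two ends differ in charge? And how far has the new bond come when the chain reaches its saddle point?

Start with the distance between the two ends. The optimised structure has C2-C8 at 2.34 Å at the transition state, against C2-C8 at 1.53 Å at the product end of the path. For the electronic picture, charges are IAO charges and bond orders are Wiberg bond orders in the IAO basis, at B3LYP-D3(BJ)/def2-SVP.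

How far has the new bond come? C2-C8 has covered 25% of the way to its product bond order at the transition state, with a C2-C8 bond order of 0.29.

What of the double bonds in the chain? The two outer bonds show a C5-C8 bond order of 1.54 and a C2-C9 bond order of 1.54. The bonds next to them, which end up double, show a C1-C5 bond order of 1.29 and a C9-C10 bond order of 1.29.

Does one methylene end give electrons to the other as they meet? The chain starts with C2 with a charge of -0.27 e at the reactant end of the path and C8 with a charge of -0.27 e. The transition state then shows C2 with a charge of -0.25 e at the transition state and C8 with a charge of -0.25 e.

Where on the path does this structure lie? The saddle point is early.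

The step drawn here, read from left to right, is an 8 pi electrocyclic ring closure of an octatetraene. The overall barrier would be counted from the lowest conformer of the tetraene; the reactant end of the computed path is a coiled form of the chain that lies above that conformer, so the small height over that end is not the overall barrier of the reaction.

How high is the climb to the saddle point? For the energies, unless the sentence names something else, read every energy as electronic energy at ωB97M-V/def2-TZVP on geometries from B3LYP-D3(BJ)/def2-SVP in the gas phase and every barrier as measured from the minimum at the reactant end of the path. For this climb the calculation finds a barrier of 5.8 kcal/mol at ωB97M-V/def2-TZVP//B3LYP-D3(BJ)/def2-SVP in the gas phase, in electronic energy, above the minimum at the reactant end of the path.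

Where does the step end? The path closes with a reaction energy of -25.3 kcal/mol at ωB97M-V/def2-TZVP//B3LYP-D3(BJ)/def2-SVP in the gas phase, in electronic energy, between the minima at the two ends of the path.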